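In `C[Si](C)(C)O[C@@H:9]1[CH2:6][O:1][C:5]1=O>>C[Si](C)(C)O[CH:9]=[C:5]=O.[CH2:6]=[O:1]`, the bonds that have to break are C9-C6 and O1-C5, and the bonds that have to be made are second bonds between atoms already joined: C9-C5 rises to a double bond, and C6-O1 rises to a double bond. The step drawn here, read from left to right, is a [2+2] cycloreversion of a beta-lactone to a ketene and a carbonyl compound. The beta-lactone `C[Si](C)(C)O[C@@H:9]1[CH2:6][O:1][C:5]1=O` is a four-membered ring that runs C5, C9, C6, O1 and back to C5. C5 is the carbonyl carbon, with its exocyclic oxygen and no hydrogen. C9 is a stereocentre; it carries one hydrogen and the trimethylsilyloxy group, whose oxygen links it to silicon. C6 is a methylene carbon, and O1 is the ring oxygen of the ester linkage, bonded to both C5 and C6. The ketene `C[Si](C)(C)O[CH:9]=[C:5]=O` takes C9 and C5, with the hydrogen and the trimethylsilyloxy group on C9 and the oxygen on C5, and in it C9 is no longer a stereocentre. Formaldehyde `[CH2:6]=[O:1]` takes C6, with its two hydrogens, and O1. One level serves throughout, B3LYP-D3(BJ)/def2-SVP, and the energies are electronic; the zero of every barrier is the reactant at its lowest located minimum; no structure was relaxed in a solvent model: each such model acts on the gas-phase geometries as they are. From a conductor-like polarizable continuum model of acetonitrile to the SMD (solvation model based on density) continuum model of acetonitrile this step's barrier goes from 54.1 kcal/mol to 55.0 kcal/mol, a shift of +0.9 kcal/mol with the change of model. With 167 steps of this class counted, a median shift of +0.5 kcal/mol is found, and a span of +0.3 kcal/mol to +0.8 kcal/mol for eight of ten; this step belongs to those counted and lies above that span. When a further step of the class is taken up, add 0.5 kcal/mol to the value in the conductor-like model of acetonitrile, and the result estimates that step's barrier in the SMD model of acetonitrile; the margin that goes with the estimate is 0.3 kcal/mol, the span's greatest distance from the median; the margin is on the shift alone, not on how true either model is; more than half of the median shift is margin here (0.3 kcal/mol of 0.5 kcal/mol): the direction carries to a further step, the size much less so. Worked through for this step, 54.1 kcal/mol plus 0.5 kcal/mol equals 54.6 kcal/mol; the barrier computed in the SMD model of acetonitrile is 55.0 kcal/mol, so that 0.4 kcal/mol lies between the two, outside the margin; with nothing added the gap would be 0.9 kcal/mol.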